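Look at the groups on the reacting atoms in `C[B:4](C)[O:5][CH:3]=[CH2:9].C[CH:8]=[O:2]>>C[B:4](C)[O:2][C@H:8](C)[CH2:9][CH:3]=[O:5]`. What does the left side hold? The enolate carries two methyl groups on B4, and B4 is bonded to O5. O5 stands on C3, and C3 is double-bonded to C9, a methylene end. The aldehyde, acetaldehyde, has a methyl group and a hydrogen on its carbonyl carbon C8, with O2 as its carbonyl oxygen. The right side holds a single molecule.

The step drawn here, read from left to right, is an aldol addition of a boron enolate to an aldehyde over a ring of six in which boron passes from the enolate's oxygen to the aldehyde's.

What is new on the product side? C9-C8 forms, joining the methylene end to the old carbonyl carbon. B4-O2 forms as well, placing the dimethylboron unit on the aldehyde's former oxygen. And what is gone? O5-B4 breaks. C3-O5 rises to a double bond and C9-C3 drops to a single bond, giving a new aldehyde group at C3. O2-C8 drops to a single bond. C8 is drawn with one defined configuration in the product.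

Energies, geometries and harmonic frequencies alike come from B3LYP-D3(BJ)/def2-SVP, gas phase; the class is one in which two molecules become one; both reaction energies are differences between the separate, relaxed molecules of the two sides, product side less reactant side; each species counts as an ideal gas at 1 atm, 298.15 K; what is called the entropy term is minus the temperature times the change of entropy: plus where entropy is lost, minus where it is gained. This step has an electronic reaction energy of -28.0 kcal/mol; in free energy it stands at -11.8 kcal/mol: a correction of +16.2 kcal/mol. The entropy term alone comes to +13.3 kcal/mol: the product is one molecule where two moved and turned freely, and that motion is now vibration; the rest of the correction, +2.9 kcal/mol, is zero-point energy and thermal enthalpy. Over all 30,148 computed steps in which two molecules become one, whatever their class, none larger than 28 non-hydrogen atoms, the median of the corrections is +18.1 kcal/mol and four in five fall between +16.0 kcal/mol and +19.8 kcal/mol; so the rule by the count of molecules reads, for a step of no known class: its electronic reaction energy plus 18.1 kcal/mol, with 2.1 kcal/mol as the margin. The margin is too narrow for some kinds of joining, though, whose correction is only about 15 kcal/mol. For the 70 steps counted in this class alone the correction has a median of +16.3 kcal/mol and spans +15.0 kcal/mol to +16.9 kcal/mol in four cases of five; this step lies inside that range. The class's rule gives a further step's reaction energy in free energy as its electronic reaction energy plus 16.3 kcal/mol, and its margin is 1.3 kcal/mol, that range's farthest reach from its median, which covers at least four in five of the counted steps; both margins are on the correction between the two kinds of energy, neither on the level's own error. Worked on this step, the rule by the count of molecules gives -9.9 kcal/mol; the calculation has -11.8 kcal/mol; the two lie 1.9 kcal/mol apart, inside the count's margin of 2.1 kcal/mol. The class's rule yields -28.0 kcal/mol plus 16.3 kcal/mol, that is -11.7 kcal/mol, and leaves 0.1 kcal/mol to the computed -11.8 kcal/mol: inside the class's margin of 1.3 kcal/mol; here the class's rule comes nearer.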